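`[CH2:1]=[CH:5][OH:6].N[CH:8]=[O:2]`

Question: how does the transfer of H1 and O6 from `C=CO` to `NC=O` run along its path, where does the transition state lie, and how high is the barrier?

Start with the drawn structures. In `[CH2:1]=[CH:5][OH:6]` the carbon C1 carries the hydrogen H1 and is doubly bonded to C5, which carries the hydroxyl oxygen O6. In `N[CH:8]=[O:2]` the carbon C8 bears an amino group and is doubly bonded to O2. The products are `[CH:1]#[CH:5]` and `N[CH:8]([OH:2])[OH:6]`. Four bonds must therefore change as drawn. C8-O6 forms and O2-H1 forms. C1-H1 breaks and C5-O6 breaks. The carbonyl bond C8-O2 drops to a single bond, and C1-C5 rises to a triple bond. The reacting atoms C1, H1, O2, C8, O6 and C5 close a ring of six atoms at the transition state.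

What would one expect from these structures alone? The forecaster reasoned that a hydrogen on a double-bond carbon is strongly held and that the oxygen on the neighbouring carbon is held more firmly through its conjugation with the double bond. It reasoned that the amino group feeds its lone pair into C8, so that this carbon should be a poor acceptor for O6. The forecaster judged O2 to be a weak acceptor for the hydrogen. The products were expected to be costly as well, since the forecaster thought the alkyne and the tetrahedral carbon give up stabilisation. The forecaster concluded that the barrier should be very high and that the transition state should lie toward the product side. On timing, the forecaster argued that the light hydrogen should move from C1 to O2 ahead of the making of C8-O6. The oxygen migration was expected to come in a second phase, so that the path would run in two stages through one transition state.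

Now the path itself. Two conventions are needed: energies are given in electronic energy at B3LYP-D3(BJ)/def2-SVP in the gas phase, unless something else is named, and a barrier is counted from the complex of the two partners, and the bond orders are of Wiberg's kind, in the IAO basis. Look at the ring near the reactant end, at the distance between the two partners and at the position of H1: 25% into the stretch of the path in which the bonds change, the electronic energy at B3LYP-D3(BJ)/def2-SVP in the gas phase stands at 38.2 kcal/mol above the complex of the two partners; C8-O6 is 1.98 Å long (bond order 0.15), O2-H1 is 1.82 Å long (0.05), C1-H1 is 1.08 Å long (0.89), C5-O6 is 1.43 Å long (0.97).

Where along this stretch is the top? The calculation gives that the transition state comes at 66% of the stretch of the path in which the bonds change. On its position, the blind forecast that the transition state would be late holds: judged by how far the bond changes have come, the transition state is late.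

Next look at the same four bonds just past the top, on the product side: 75% into the stretch of the path in which the bonds change, the electronic energy at B3LYP-D3(BJ)/def2-SVP in the gas phase stands at 87.3 kcal/mol above the complex of the two partners; C8-O6 is 1.56 Å long (bond order 0.73), O2-H1 is 1.00 Å long (0.71), C1-H1 is 1.85 Å long (0.14), C5-O6 is 1.87 Å long (0.38).

Do the bonds change together or one after the other? For the two bonds to the hydrogen the calculation gives that along the path C1-H1 and O2-H1 change together. On the sequence of hydrogen transfer and oxygen attack, the blind forecast that C1-H1 would change before C8-O6 along the path gets no firm call: the printed bond orders point both ways, putting C8-O6 slightly ahead near the reactant end and C1-H1 ahead just past the top. On the shape of the path, the forecast that the path would run in two stages does not hold: the path runs in one stage.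

How high is the climb? The calculation gives an 88.5 kcal/mol barrier in electronic energy above the complex of the two partners at B3LYP-D3(BJ)/def2-SVP in the gas phase. With the second functional on the same geometries it gives an 84.8 kcal/mol barrier in electronic energy above the complex of the two partners at ωB97M-V/def2-TZVP//B3LYP-D3(BJ)/def2-SVP in the gas phase. On the height, the blind forecast of 68.0 kcal/mol for the barrier in electronic energy above the complex of the two partners at B3LYP-D3(BJ)/def2-SVP in the gas phase came out 20.5 kcal/mol too low.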